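`CC[N:9]=[N+:5]=[N-:1].CC(=O)c1ccc([C:7]#[CH:3])cc1>>CC[n:9]1[n:5][n:1][cH:3][c:7]1-c1ccc(C(C)=O)cc1`

`CC[N:9]=[N+:5]=[N-:1].COC(=O)C[C:7]#[CH:3]>>CC[n:9]1[n:5][n:1][cH:3][c:7]1CC(=O)OC`

One class holds both reactions shown: taken from left to right as drawn, either one is a 1,3-dipolar cycloaddition of an azide to an alkyne.

Single change between the two: the group on C7. The 4-acetylphenyl member has a benzene ring there, with an acetyl group at the ring position opposite C7; the (methoxycarbonyl)methyl member has a methylene carbon there, and that methylene carries a methyl ester.

Left-hand side, both members: two molecules. One is ethyl azide, with the ethyl group on N9, the nitrogen chain N9, N5, N1, a plus charge on N5 and a minus charge on N1. The other is a terminal alkyne, C7 triple-bonded to C3, with hydrogen on C3. Right-hand side: one molecule, a triazole, its ring of five atoms made up of N9, N5, N1, C3 and C7, with no formal charges.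

New on the right-hand side: N9-C7 forms and N1-C3 forms, two bonds that close the ring. Gone from it: the triple bond between C7 and C3 and the double bonds N9-N5 and N5-N1; each of these atom pairs stays joined, by a ring bond.

The changed group sits directly on C7 on both sides, so on an atom whose bonds change: the alkyne carbon on the left-hand side, the ring carbon bonded to N9 on the right-hand side. In the 4-acetylphenyl member the acetyl group is further off, across the benzene ring. In the (methoxycarbonyl)methyl member the methylene is on C7 and the ester carbonyl is next to the methylene, one atom further off.

A reaction energy is, for both members, the difference between the separate, relaxed molecules of the two sides, left-hand side subtracted from right-hand side; gas phase and electronic energy are common to the four reaction energies; a difference of 1.0 kcal/mol or less is too close to call; above that, the lower reaction energy is the more negative or less positive one; at neither level is a structure relaxed again: reactants and products stand as optimised at B3LYP-D3(BJ)/def2-SVP.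

Taken at B3LYP-D3(BJ)/def2-SVP, the reaction energy is -74.1 kcal/mol in the 4-acetylphenyl member's case and -77.8 kcal/mol in the (methoxycarbonyl)methyl member's: a difference of 3.7 kcal/mol, and the (methoxycarbonyl)methyl member lies lower.

The 4-acetylphenyl member's reaction energy at B3LYP-D3(BJ)/def2-TZVP amounts to -66.1 kcal/mol, the (methoxycarbonyl)methyl member's to -69.3 kcal/mol: the (methoxycarbonyl)methyl member is lower in reaction energy by 3.2 kcal/mol.

The (methoxycarbonyl)methyl member's reaction energy less the 4-acetylphenyl member's equals the energy of an exchange on paper, in which the (methoxycarbonyl)methyl member's reaction runs forwards and the 4-acetylphenyl member's backwards.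

The shifts from B3LYP-D3(BJ)/def2-SVP to B3LYP-D3(BJ)/def2-TZVP are +8.0 kcal/mol (the 4-acetylphenyl member) and +8.5 kcal/mol (the (methoxycarbonyl)methyl member); that takes the difference from -3.7 kcal/mol to -3.2 kcal/mol: a change of 0.5 kcal/mol.

The count for this class covers 697 pairs built from 504 reactions: one reaction energy shifts by 8.3 kcal/mol and a pair's difference by 0.5 kcal/mol (median sizes); in eight pairs out of ten the difference changes by 0.9 kcal/mol at most; a lower member can be named at B3LYP-D3(BJ)/def2-SVP in 438 pairs: at B3LYP-D3(BJ)/def2-TZVP the same member is lower in 390, the other in none, and the call is too close in 48; this pair is one of the pairs counted for the class.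

If a pair is a new one of this class, take the difference as it stands at B3LYP-D3(BJ)/def2-SVP and use that value at B3LYP-D3(BJ)/def2-TZVP: eight pairs out of ten stay within 0.9 kcal/mol; the ranking is kept in 390 of 438 ranked pairs; single reaction energies are shifted at least twice as much, 8.3 kcal/mol against 0.5 kcal/mol in the median; the accuracy of either level is not what these counts test.

Held against that rule, this pair's difference changes by 0.5 kcal/mol, within the rule's 0.9 kcal/mol; at B3LYP-D3(BJ)/def2-SVP as at B3LYP-D3(BJ)/def2-TZVP, the lower reaction energy belongs to the (methoxycarbonyl)methyl member.

How often such an estimate holds was counted on some computed cases of the class; for further cases it may hold less often.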